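What the forecaster could see were the structures, the bonds that change, the level, the medium and the question put to it; what it could not see was any number of the calculation. The reaction as drawn is `CO[C:5](=[CH2:6])[C:9](OC)=[CH2:3].FC[CH:4]=[O:7]>>CO[C:5]1=[C:9](OC)[CH2:3][O:7][C@@H:4](CF)[CH2:6]1`. As drawn, from left to right, this step is a hetero-Diels-Alder reaction of a diene with a heterodienophile. Partner A is `[CH2:6]=[C:5](OC)[C:9](=[CH2:3])OC`, which bears C3, C5, C6 and C9, and partner B is `[O:7]=[CH:4]CF`, which bears C4 and O7. The methoxy groups stand on C5 and C9, C3 and C6 are the methylene ends of partner A, and C4 is the aldehyde carbon of partner B, which also bears the fluoromethyl group. Two bonds form, C6-C4 and C3-O7, and a ring of six atoms closes in the product. Within that ring C5-C9 rises to a double bond, while C6-C5, C9-C3 and C4-O7 each drops to a single bond.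

The forecaster reasoned that the two methoxy groups should make partner A a strong donor and the aldehyde carbonyl a moderate acceptor. It reasoned that such a pairing should make the two new bonds unequal. It expected the bond at the electrophilic carbon C4 to run ahead of the bond at O7. It expected the C6-C4 distance to stay clearly shorter than the C3-O7 distance. It expected a central transition state because the carbonyl double bond should be strong and the two forming bonds unequal. For the height of the climb, the forecaster reasoned that the unactivated aldehyde should raise the barrier and that the methoxy groups should lower it.

The geometry of the saddle point comes next. The optimised structure has C6-C4 at 1.82 Å at the transition state. The forecast of 2.05 Å for C6-C4 turned out 0.23 Å too long. At the oxygen end the same structure has C3-O7 at 2.25 Å. The forecast of 2.50 Å for C3-O7 turned out 0.25 Å too long. The path ends with C6-C4 at 1.53 Å at the product end of the path and C3-O7 at 1.41 Å.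

A second measure of the same structure comes from the electrons, and here by bond order is meant the Wiberg bond order in the IAO basis, by charge the IAO charge, at B3LYP-D3(BJ)/def2-SVP. How far have the bonds come at the saddle point? The two new bonds stand at a C6-C4 bond order of 0.62 at the transition state and a C3-O7 bond order of 0.25. The framework of partner A carries a C5-C9 bond order of 1.22, a C6-C5 bond order of 1.26 and a C9-C3 bond order of 1.52. The carbonyl of partner B carries a C4-O7 bond order of 1.37. C6-C4 has covered 62% of the way to its product bond order, and C3-O7 has covered 25% of the way to its product bond order. On average the two forming bonds stand at 43% of their change in bond order. The blind forecast that the transition state would be central holds: the transition state is central.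

Between the partners, partner A has given up 0.33 e of charge at the transition state, and partner B has taken up 0.33 e of charge at the transition state. The frontier orbitals of the separated molecules offer two gaps to compare, and the gap from the HOMO of partner B to the LUMO of partner A at B3LYP-D3(BJ)/def2-SVP, 7.4 eV, is larger than the gap from the HOMO of partner A to the LUMO of partner B at B3LYP-D3(BJ)/def2-SVP, 4.7 eV.

How high is the climb, then? Unless something else is named, barriers are counted from the separated molecules and given in electronic energy, in the gas phase, at ωB97X-D/def2-TZVP//B3LYP-D3(BJ)/def2-SVP. The overall balance of the step is a reaction energy of -20.9 kcal/mol in electronic energy between the separate, relaxed molecules of the two sides at ωB97X-D/def2-TZVP//B3LYP-D3(BJ)/def2-SVP in the gas phase. The cost of reshaping the partners is the next item, and the electronic distortion energy of partner A at B3LYP-D3(BJ)/def2-SVP in the gas phase, 27.0 kcal/mol, is larger than that of partner B, 21.4 kcal/mol. Against those costs stands an electronic interaction energy of -31.6 kcal/mol between the two distorted partners at the transition state at B3LYP-D3(BJ)/def2-SVP in the gas phase. The 27.0 kcal/mol of electronic energy to distort partner A, the 21.4 kcal/mol of electronic energy to distort partner B and the electronic interaction energy of -31.6 kcal/mol between them add up to the barrier of 16.8 kcal/mol in electronic energy above the separated molecules at B3LYP-D3(BJ)/def2-SVP in the gas phase. For this step the calculation arrives at a 23.9 kcal/mol barrier in electronic energy above the separated molecules at ωB97X-D/def2-TZVP//B3LYP-D3(BJ)/def2-SVP in the gas phase. The blind forecast of 22.0 kcal/mol for the barrier in electronic energy above the separated molecules at ωB97X-D/def2-TZVP//B3LYP-D3(BJ)/def2-SVP in the gas phase turned out 1.9 kcal/mol too low, which counts as a hit.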